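Let us start with what is drawn on the board: `FC(F)[C:7]#[N+:1][S-:3].[CH2:2]=[O:9]>>FC(F)[C:7]1=[N:1][S:3][O:9][CH2:2]1`. C7 carries a difluoromethyl group and is triply bonded to N1. N1 bears a formal positive charge and is joined to S3, which bears a formal negative charge at the end of the chain. On the other side, C2 carries two hydrogens and is double-bonded to O9. Partner A is `FC(F)[C:7]#[N+:1][S-:3]`, which bears N1, S3 and C7, and partner B is `[CH2:2]=[O:9]`, which bears C2 and O9.

As drawn, from left to right, this step is a 1,3-dipolar cycloaddition of a nitrile sulfide to a carbonyl group. This way round is computed here as a rival to the other one; whether partners of these two kinds take it in an experiment is not said here.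

The product is a five-membered ring. Two bonds form, C7-C2 and S3-O9. C7-N1 drops to a double bond, and C2-O9 drops to a single bond. That leaves us with three questions. How close do the reacting atoms stand at the saddle point? How far has each bond come there? Which partner gives electrons?

Let us take the distances. The saddle point shows lengths of 2.00 Å for C7-C2 and 2.55 Å for S3-O9 at the transition state. Our reference for these distances comes from the ring: a C7-C2 distance of 1.52 Å at the product end of the path and an S3-O9 distance of 1.72 Å.

To follow each bond, we need a scale. Charges are IAO charges and bond orders are Wiberg bond orders in the IAO basis, at B3LYP-D3(BJ)/def2-SVP. On that scale, the bond order of C7-C2 at the transition state, 0.40, is larger than that of S3-O9, 0.25. C7-C2 has covered 40% of the way to its product bond order at the transition state, and S3-O9 has covered 29% of the way to its product bond order. On average the two forming bonds stand at 34% of their change in bond order. And the two multiple bonds of the partners? Here the calculation has a bond order of 2.04 for C7-N1 and a bond order of 1.60 for C2-O9.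

Where between reactant and product does this point lie? The transition state is early, and the path runs in one stage.

Now for the electrons. We look at the frontier orbitals of the two partners. The gap from the HOMO of partner B to the LUMO of partner A at B3LYP-D3(BJ)/def2-SVP, 5.9 eV, is larger than the gap from the HOMO of partner A to the LUMO of partner B at B3LYP-D3(BJ)/def2-SVP, 5.4 eV. Then we set each atom's charge beside its starting value. On sulfur we compare S3 with a charge of 0.02 e at the reactant end of the path with S3 with a charge of 0.25 e at the transition state. On oxygen we compare O9 with a charge of -0.33 e at the reactant end of the path with O9 with a charge of -0.42 e at the transition state.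

What does it cost to bend each partner into shape? For that question we need energies. The level is ωB97M-V/def2-TZVP//B3LYP-D3(BJ)/def2-SVP in the gas phase and the energies are given in enthalpy, unless something else is named; a barrier is counted from the complex of the two partners. The electronic distortion energy of partner A at B3LYP-D3(BJ)/def2-SVP in the gas phase, 16.6 kcal/mol, is larger than that of partner B, 6.4 kcal/mol. The interaction between the bent partners enters the balance as well: the 16.6 kcal/mol of electronic energy to distort partner A, the 6.4 kcal/mol of electronic energy to distort partner B and the electronic interaction energy of -16.5 kcal/mol between them add up to the barrier of 6.5 kcal/mol in electronic energy above the separated molecules at B3LYP-D3(BJ)/def2-SVP in the gas phase.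

How high is the climb from the complex? The calculation gives a barrier of 11.2 kcal/mol in enthalpy above the complex of the two partners at ωB97M-V/def2-TZVP//B3LYP-D3(BJ)/def2-SVP in the gas phase.

And where does the step end? The ring lies at a reaction energy of -37.0 kcal/mol in enthalpy between the minima at the two ends of the path at ωB97M-V/def2-TZVP//B3LYP-D3(BJ)/def2-SVP in the gas phase.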